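Let us start with what is on the board: `C1CC([CH2:11]/[CH:8]=[CH:5]\[CH:4]=[CH:10]/[CH:2]=[CH2:9])C1>>C1CC(/[CH:11]=[CH:8]/[CH:5]=[CH:4]\[CH:10]=[CH:2]/[CH3:9])C1`. On the left we have a chain of seven carbons, C11, C8, C5, C4, C10, C2 and C9, with three double bonds, C8-C5, C4-C10 and C2-C9. C11 is saturated and carries H11 and a cyclobutyl ring of four carbons. The other member is `[CH2:9]=[CH:2]/[CH:10]=[CH:4]\[CH:5]=[CH:8]/[CH2:11]CO`. Its chain is the same, and a hydroxymethyl group stands on C11 where the ring stood.

What has to happen to these molecules? H11 leaves C11 and lands on C9: H11-C11 breaks and H11-C9 forms. C11-C8, C5-C4 and C10-C2 rise to double bonds, while C8-C5, C4-C10 and C2-C9 drop to single bonds. The one change we made therefore sits directly on C11, an atom that gives up its bond to H11.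

What should that change do? The forecaster reasoned that neither group is conjugated with the triene, so the effect should come from how each group treats C11 as it flattens. The forecaster thought that the ring bonds of the cyclobutyl group would donate into the orbital opening up on C11. The forecaster reasoned that the carbon-oxygen bond of the hydroxymethyl group would pull electron density from C11 and give little back. The forecaster thought the hydroxyl hydrogen could lean toward the pi system and lower the reactant. The forecaster expected the cyclobutyl member to have the lower barrier and guessed a figure for the gap.

Energies are given in electronic energy at ωB97M-V/def2-TZVP//B3LYP-D3(BJ)/def2-SVP in the gas phase, unless something else is named, and a barrier is counted from the reactant at its lowest located minimum. On the ordering of the pair, the blind forecast that the cyclobutyl member would have the lower barrier holds: the barrier in electronic energy above the reactant at its lowest located minimum at ωB97M-V/def2-TZVP//B3LYP-D3(BJ)/def2-SVP in the gas phase for the cyclobutyl member, 26.9 kcal/mol, is lower than that for the hydroxymethyl member, 29.6 kcal/mol. The blind forecast of 1.5 kcal/mol for the gap by which the cyclobutyl member would lie below the other, both barriers taken in electronic energy above the reactant at its lowest located minimum at ωB97M-V/def2-TZVP//B3LYP-D3(BJ)/def2-SVP in the gas phase, came out 1.2 kcal/mol too small, which counts as a hit. Set side by side in the calculation, the barrier in electronic energy above the reactant at its lowest located minimum at ωB97M-V/def2-TZVP//B3LYP-D3(BJ)/def2-SVP in the gas phase of the hydroxymethyl member lies 2.7 kcal/mol above that of the cyclobutyl member.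

Now the saddle points, one member at a time. The group stands on C11. The bond to ask about is H11-C11, and then H11-C9, the one closing at the other end of the chain. We read both distances off each optimised structure. H11-C9 at the transition state of the cyclobutyl member, 1.39 Å, is longer than H11-C11, 1.35 Å. H11-C9 at the transition state of the hydroxymethyl member, 1.38 Å, and H11-C11, 1.36 Å, are about the same.

Distances leave open how far each bond has come, and for that we need one convention. By bond order is meant the Wiberg bond order in the IAO basis, at B3LYP-D3(BJ)/def2-SVP. H11-C11 and H11-C9 are about equally far along at the transition state of the cyclobutyl member. At the transition state of the hydroxymethyl member, H11-C11 and H11-C9 are about equally far along. The transition state is central in both members. Setting the two saddle points against each other, the two members are about the same in the H11-C9 distance, the H11-C11 distance, the share of its change in bond order that H11-C9 has made and the share of its change in bond order that H11-C11 has made, all at the transition state.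

Where does the step end? The reaction energy in electronic energy between the separate, relaxed molecules of the two sides at ωB97M-V/def2-TZVP//B3LYP-D3(BJ)/def2-SVP in the gas phase for the cyclobutyl member, -2.7 kcal/mol, is lower than that for the hydroxymethyl member, -0.7 kcal/mol.

Last on the board, the barrier in electronic energy above the reactant at its lowest located minimum at B3LYP-D3(BJ)/def2-SVP in the gas phase for the cyclobutyl member, 20.7 kcal/mol, is lower than that for the hydroxymethyl member, 23.3 kcal/mol.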